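Notes to self, starting at the reactant end with every bond still as drawn. The two partners are `C[C:6](C)=[N+:5]=[N-:9]` and `CC(=O)[C:4](C)=[CH2:8]`. In the diazo compound, C6 carries two methyl groups and is double-bonded to N5, which bears the formal positive charge; N9 is the terminal nitrogen with the formal negative charge. In the enone, C8 is the methylene end of the alkene, and C4 is the other alkene carbon, holding a methyl group and the acetyl group.

The product is `CC(=O)[C@:4]1(C)[N:9]=[N:5][C:6](C)(C)[CH2:8]1`, a five-membered ring. Reading the ring off the drawing: C4, N9, N5, C6, C8, and back to C4. Two new bonds are needed to close it. C6-C8 forms, joining the diazo carbon to the methylene end. N9-C4 forms, joining the terminal nitrogen to the substituted alkene carbon. Inside the partners, C6-N5 drops to a single bond and C8-C4 drops to a single bond as well. N5 and N9 stay drawn as a double bond, now without formal charges.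

At the transition state the reacting atoms form a ring of five atoms, and the enone is s-cis there.

Questions to carry along the path. How many stages does the path have? Where on it does the transition state lie? Which of the two new bonds has come further there? How high is the barrier?

Conventions, so I can read the numbers later: the level is B3LYP-D3(BJ)/def2-SVP in the gas phase and the energies are given in electronic energy, unless something else is named; a barrier is counted from the complex of the two partners. Also, charges are IAO charges and bond orders are Wiberg bond orders in the IAO basis.

The thing to watch at the start of the stretch is the pair of contacts between the partners, carbon to carbon and nitrogen to carbon. In the calculation, 2% into the stretch of the path in which the bonds change, the electronic energy at B3LYP-D3(BJ)/def2-SVP in the gas phase stands at 3.7 kcal/mol above the complex of the two partners; C6-C8 is 2.61 Å long (bond order 0.08), N9-C4 is 2.73 Å long (0.04).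

On the shape of the whole profile, the path has a single stage. As for the saddle point's place, the transition state lies at 32% of the stretch of the path in which the bonds change. Judged by how far the bond changes have come, the transition state is early.

Now the two new bonds at the saddle point itself. The computed bond orders say that at the transition state, N9-C4 is less advanced than C6-C8. Each bond also has its own marker on the path: C6-C8 reaches half of its change at 40% of the stretch of the path in which the bonds change, and N9-C4 reaches half of its change at 62% of that stretch.

Next, the height of the top. The path's own level gives a barrier of 8.9 kcal/mol in electronic energy above the complex of the two partners at B3LYP-D3(BJ)/def2-SVP in the gas phase. A single-point energy on the same geometry gives a barrier of 10.6 kcal/mol in electronic energy above the complex of the two partners at ωB97M-V/def2-TZVP//B3LYP-D3(BJ)/def2-SVP in the gas phase.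

Last stop is the product end. What to look at there is the same pair of contacts, now as ring bonds, and where the energy stands against the starting complex. Near the end of the stretch, 98% into the stretch of the path in which the bonds change, the electronic energy at B3LYP-D3(BJ)/def2-SVP in the gas phase stands at 24.4 kcal/mol below the complex of the two partners; C6-C8 is 1.56 Å long (bond order 0.96), N9-C4 is 1.65 Å long (0.84).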